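What happens to these two molecules in this step, and how high is its barrier?

Read the drawing first: `COC[CH2:7][OH:1].C[CH:9]=[O:2]>>COC[CH:7]=[O:1].C[CH2:9][OH:2]`. In the alcohol `COC[CH2:7][OH:1]`, C7 carries O1, H7, another hydrogen and a methoxymethyl group, and O1 carries H1. In the aldehyde `C[CH:9]=[O:2]`, C9 carries a methyl group, a hydrogen and a doubly bonded O2.

As drawn, from left to right, this step is an uncatalysed transfer of two hydrogens from an alcohol to a carbonyl group.

The bonds H7-C7 and O1-H1 break, and the bonds H7-C9 and H1-O2 form. C7-O1 rises to a double bond, and C9-O2 drops to a single bond. In the new aldehyde `COC[CH:7]=[O:1]`, C7 now bears one hydrogen and O1 bears none; in ethanol, `C[CH2:9][OH:2]`, C9 now bears the former H7 and O2 bears the former H1.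

Measured from the separated molecules, the two barriers share one level, B3LYP-D3(BJ)/def2-SVP in the gas phase, which also gave geometries and harmonic frequencies; in this class two molecules meet at the saddle point. A barrier with zero-point energy is the electronic barrier plus the change in the energy that vibrations retain at absolute zero. The electronic barrier of this step, 22.2 kcal/mol, becomes 19.6 kcal/mol with zero-point energy: the correction amounts to -2.6 kcal/mol. The class is counted over 131 steps: their median correction is -2.4 kcal/mol, and four in five of them fall between -2.9 kcal/mol and -2.0 kcal/mol; the step told here lies inside that range. With 2.4 kcal/mol taken off, the electronic barrier met the barrier with zero-point energy within 0.5 kcal/mol in at least four of five counted steps; the same serves for a further step of the class. Here: 19.8 kcal/mol with the median correction, 19.6 kcal/mol by the calculation: 0.2 kcal/mol apart, inside the margin.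

How often such an estimate holds was counted on some computed cases of the class; for further cases it may hold less often.

B3LYP-D3(BJ)/def2-SVP puts this step's electronic barrier too low: on the same geometries ωB97M-V/def2-TZVP gives 30.7 kcal/mol.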